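Which bonds have to be made and broken in `[CH2:5]=[O+:8][O-:4].O=C[C:9](Br)=[CH2:7]>>O=C[C@@:9]1(Br)[O:4][O:8][CH2:5][CH2:7]1`? Two bonds form, C5-C7 and O4-C9. Two others drop to a single bond, C5-O8 and C7-C9. No bond is lost outright: the two that change remain as single bonds in the product.

Which atom goes to which? The three-atom partner, a carbonyl oxide, is the chain C5, O8, O4: a methylene carbon, a middle oxygen with a formal plus charge, and a terminal oxygen with a formal minus charge. The ends of that chain are C5 and O4. The other partner offers the double bond C7-C9, where C7 is a methylene end and C9 bears the bromine and the aldehyde group. As drawn, C5 joins C7 and O4 joins C9, so methylene meets methylene and the terminal oxygen goes to the carbon bearing the bromine.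

What does the product look like? It holds a five-membered ring of three carbons and two oxygens. Going round it, the atoms are C9, O4, O8, C5, C7, and back to C9. The link between the two oxygens stays a single bond, now inside the ring. Neither oxygen carries a formal charge in the product. C9 holds four different groups, the bromine, the aldehyde group, O4 and C7, and it is drawn with a defined configuration.

Which parts of the molecules stand aside? The aldehyde group and the bromine sit on C9 on both sides of the arrow.

What shape does the saddle point have? Both new bonds belong to one step, and its transition state is exo, with the aldehyde carbonyl group s-cis to the reacting double bond C7-C9.

How high is the barrier to this saddle point? Energies are electronic, at B3LYP-D3(BJ)/def2-SVP; the barrier is counted from the complex of the two partners; each number in a solvent rests on single points at the gas-phase geometries and is set against the gas phase; 0.5 kcal/mol or less counts as about the same. The calculation gives this step a barrier of 0.9 kcal/mol in the gas phase.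

In the conductor-like model acetonitrile raises the barrier by 0.1 kcal/mol and toluene raises it by 0.1 kcal/mol: both count as about the same as in the gas phase. In SMD acetonitrile lowers the barrier by 0.3 kcal/mol and toluene lowers it by 0.4 kcal/mol: both count as about the same as in the gas phase. Which of the two continuum models is used, the conductor-like one or SMD, moves the barrier by no more than 0.5 kcal/mol for either solvent.

By charge is meant the IAO charge. As drawn, the labelled atoms are C5, O8 and O4 of the carbonyl oxide and C7 and C9 of the other partner; C5-C7 and O4-C9 form at them, and C5-O8 and C7-C9 drop to a single bond. The labelled atoms bear about as much charge, whatever its sign, at the transition state as at the reactant end of the path. In every 100 steps computed alike whose labelled atoms bear about as much charge, signs aside, at the transition state, acetonitrile in the conductor-like model lowers the barrier in 51, raises it in 16 and leaves it about the same in 33: this step belongs to the 33 with about the same barrier; in SMD acetonitrile leaves this step's barrier about the same.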